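The ketone `C[C@H]1C(=O)CC=C1c1cccc([N+](=O)[O-])c1` is a five-membered ring that holds one carbon-carbon double bond and one carbonyl group. With labels it reads `C[C@H:6]1[C:8](=[O:9])[CH2:1][CH:4]=[C:2]1c1cccc([N+](=O)[O-])c1`. The carbonyl carbon C8 has two ring neighbours. One is C1, a methylene carbon that carries only hydrogens. The other is C6, which carries a methyl group and one hydrogen. Next to C6 stands C2, which bears the nitrophenyl ring and shares the ring double bond with C4. The methyl group and the nitrophenyl ring thus stand on neighbouring carbons.

What has to happen can be read from the two sides of the reaction. C6-C8 breaks and C1-C8 breaks, and C8 leaves with O9 as carbon monoxide. C6-C2 rises to a double bond, C4-C1 rises to a double bond, C8-O9 rises to a triple bond, and C2-C4 drops to a single bond. The four carbons C1, C4, C2 and C6 end up in a diene. This list of bonds is the same on both paths. The fork lies in the geometry of the new double bond at C6-C2. The E-alkene path runs `C[C@H:6]1[C:8](=[O:9])[CH2:1][CH:4]=[C:2]1c1cccc([N+](=O)[O-])c1>>C/[CH:6]=[C:2](/c1cccc([N+](=O)[O-])c1)[CH:4]=[CH2:1].[C-:8]#[O+:9]` and ends in `[CH2:1]=[CH:4]/[C:2](=[CH:6]\C)c1cccc([N+](=O)[O-])c1`, with the methyl group across C6-C2 from the nitrophenyl ring. The Z-alkene path runs `C[C@@H:6]1[C:8](=[O:9])[CH2:1][CH:4]=[C:2]1c1cccc([N+](=O)[O-])c1>>C/[CH:6]=[C:2](\c1cccc([N+](=O)[O-])c1)[CH:4]=[CH2:1].[C-:8]#[O+:9]` and ends in `[CH2:1]=[CH:4]/[C:2](=[CH:6]/C)c1cccc([N+](=O)[O-])c1`, with the two groups on the same side of that bond. On this path the ketone is drawn with the opposite configuration at C6. The two drawn ketones are mirror images, and either enantiomer can take either path.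

What could be expected at this fork from the structures alone? The forecaster reasoned that the two paths would differ in which way C6 turned. It reasoned that all the difference would come from the methyl group and the aryl ring. The forecaster thought that the methyl group would swing toward the aryl ring on the Z-alkene path. It thought that the cis arrangement in the emerging alkene would push that ring out of conjugation with the diene. The methyl group should turn toward the vinyl fragment on the E-alkene path. The forecaster thought that the nitro group would add slightly to the case for the E-alkene path. The forecaster expected that a large share of the difference between the products would appear in the barrier. The forecaster expected that the E-alkene path would have the lower barrier, and it guessed a size for the gap.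

The level is ωB97M-V/def2-TZVP//B3LYP-D3(BJ)/def2-SVP in the gas phase and the energies are given in electronic energy, unless something else is named; a barrier is counted from the reactant at its lowest located minimum. On the direction of the gap, the blind forecast that the E-alkene path would have the lower barrier does not hold: the barrier in electronic energy above the reactant at its lowest located minimum at ωB97M-V/def2-TZVP//B3LYP-D3(BJ)/def2-SVP in the gas phase on the Z-alkene path, 55.3 kcal/mol, is lower than that on the E-alkene path, 59.7 kcal/mol. The blind forecast of 2.5 kcal/mol for the gap by which the E-alkene path would lie below the other, both barriers taken in electronic energy above the reactant at its lowest located minimum at ωB97M-V/def2-TZVP//B3LYP-D3(BJ)/def2-SVP in the gas phase, came out 6.9 kcal/mol too large.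

The Z-alkene path is favoured over the E-alkene path, of the paths computed, and the barrier in electronic energy above the reactant at its lowest located minimum at ωB97M-V/def2-TZVP//B3LYP-D3(BJ)/def2-SVP in the gas phase of the E-alkene path lies 4.4 kcal/mol above that of the Z-alkene path.

What do the two saddle points look like in terms of their bonds? The charges are IAO charges and the bond orders are of Wiberg's kind, in the IAO basis, at B3LYP-D3(BJ)/def2-SVP. How far along the path do they stand? The transition state is central in both paths. The bonds to the carbonyl carbon are the place to look next. For the bond to the methylene carbon, the share of its change in bond order that C1-C8 has made at the E-alkene transition state, 67%, is larger than that at the Z-alkene transition state, 59%. Within a single path the two breaking bonds can be compared: C1-C8 and C6-C8 are about equally far along at the Z-alkene transition state. Charges and the other breaking bond complete the view of the saddle points. The two paths are about the same in the share of its change in bond order that C6-C8 has made, the charge on C6, the charge on C1 and the charge on C8, all at the transition state.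

And the products? The reaction energy in electronic energy between the separate, relaxed molecules of the two sides at ωB97M-V/def2-TZVP//B3LYP-D3(BJ)/def2-SVP in the gas phase on the E-alkene path, 26.2 kcal/mol, is higher than that on the Z-alkene path, 24.9 kcal/mol. A second pair of barriers stands beside the first: the barrier in electronic energy above the reactant at its lowest located minimum at B3LYP-D3(BJ)/def2-SVP in the gas phase on the E-alkene path, 57.5 kcal/mol, is higher than that on the Z-alkene path, 53.4 kcal/mol.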